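`C[C:5](=O)[O:2]/[C:6](C)=[CH:1]\[C:9](c1ccccc1)=[O:7]`

On the left, C6 carries a methyl group and, through O2, an acetyl group whose carbonyl carbon is C5. C6 is double-bonded to C1, which holds one hydrogen. C1 is joined to C9, and C9 carries the phenyl group and the carbonyl oxygen O7. So the molecule is `C[C:5](=O)[O:2]/[C:6](C)=[CH:1]\[C:9](=[O:7])c1ccccc1`, and O2 and O7 are the two ends of the chain through C6, C1 and C9.

The whole step: `C[C:5](=O)[O:2]/[C:6](C)=[CH:1]\[C:9](c1ccccc1)=[O:7]>>C[C:5](=O)[O:7]/[C:9](c1ccccc1)=[CH:1]\[C:6](C)=[O:2]`. The acetyl group crosses from O2 to O7. O7-C5 forms and O2-C5 breaks in the same step. C9-C1 rises to a double bond and C6-O2 rises to a double bond. O7-C9 drops to a single bond and C1-C6 drops to a single bond. The product is `CC(=O)/C=C(\OC(C)=O)c1ccccc1`. Its acetyl-bearing carbon holds the phenyl group, where the reactant's held the methyl group.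

Note for later: the saddle point and the minima on both sides were optimised at B3LYP-D3(BJ)/def2-SVP, in the gas phase. The levels B3LYP/6-31G(d) and ωB97X-D/def2-SVP are single points on those geometries. What happens to the barrier on each of these two levels? How high is it at each one? And what about the energy between the two sides?

Convention for everything below: unless something else is named, an energy here is an electronic energy at B3LYP-D3(BJ)/def2-SVP in the gas phase, and a barrier is counted from the reactant at its lowest located minimum.

Shifts come next. Set against B3LYP-D3(BJ)/def2-SVP, B3LYP/6-31G(d)//B3LYP-D3(BJ)/def2-SVP moves the barrier, counted from the reactant at its lowest located minimum, by 0.5 kcal/mol, which counts as about the same, both in electronic energy in the gas phase. For the second single-point level, set against B3LYP-D3(BJ)/def2-SVP, ωB97X-D/def2-SVP//B3LYP-D3(BJ)/def2-SVP raises the barrier, counted from the reactant at its lowest located minimum, by 2.7 kcal/mol, both in electronic energy in the gas phase.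

Now the barriers themselves. For the acetyl group crossing from O2 to O7, the barrier in electronic energy above the reactant at its lowest located minimum in the gas phase, always with the saddle point and the minima on both sides as optimised at B3LYP-D3(BJ)/def2-SVP, comes to 11.9 kcal/mol at B3LYP-D3(BJ)/def2-SVP, 11.4 kcal/mol at B3LYP/6-31G(d) and 14.5 kcal/mol at ωB97X-D/def2-SVP.

Now the two sides of the step, in the same order of levels. The calculation arrives at a 0.2 kcal/mol reaction energy in electronic energy between the separate, relaxed molecules of the two sides at B3LYP-D3(BJ)/def2-SVP in the gas phase. Next comes a 0.4 kcal/mol reaction energy in electronic energy between the separate, relaxed molecules of the two sides at B3LYP/6-31G(d)//B3LYP-D3(BJ)/def2-SVP in the gas phase. The third entry in my notes is a 0.7 kcal/mol reaction energy in electronic energy between the separate, relaxed molecules of the two sides at ωB97X-D/def2-SVP//B3LYP-D3(BJ)/def2-SVP in the gas phase.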